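What can be read off the drawing alone? The reactant `C[C:7]1=[CH:3][NH:8][C:5](=[O:1])[CH2:4]1` is a five-membered ring. The carbonyl carbon C5 carries the oxygen O1 outside the ring and sits between the nitrogen N8, which bears a hydrogen, and the methylene carbon C4. On the other side of C4 stands C7, which carries a methyl group and is drawn with a double bond to C3, and C3 closes the ring back to N8.

The products are `[O+:1]#[C-:5]` and `[H]/[N:8]=[CH:3]/[C:7](C)=[CH2:4]`. To get there, C5-C4 breaks and N8-C5 breaks, and C5 leaves with O1 alone as C5-O1 rises to a triple bond. In the open chain that remains, C7-C4 rises to a double bond, C7-C3 drops to a single bond, and C3-N8 rises to a double bond.

A sceptic has several things to ask that the drawing leaves open. How long are the two bonds to C5 at each end of the stretch in which the bonds change? Where on that stretch does the saddle point lie? How high is it? Do the changes come in one go or in separate stages?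

Two conventions have to be settled ahead of any number. On bonding, by bond order is meant the Wiberg bond order in the IAO basis. On energy, energies are given in electronic energy at B3LYP-D3(BJ)/def2-SVP in the gas phase, unless something else is named, and a barrier is counted from the minimum at the reactant end of the path.

Now to the reactant end, where the things to look at are the two ring bonds that hold C5. 2% into the stretch of the path in which the bonds change, the electronic energy at B3LYP-D3(BJ)/def2-SVP in the gas phase stands at 20.3 kcal/mol above the minimum at the reactant end of the path; C5-C4 is 1.76 Å long (bond order 0.85), N8-C5 is 1.41 Å long (1.15).

What needs to be known next is the location of the top of the path. According to the calculation, the transition state lies at 49% of the stretch of the path in which the bonds change. As a verdict on its character, judged by how far the bond changes have come, the transition state is central.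

How do the two bonds to C5 stand on the way? For the bond to carbon, C5-C4 is half changed at 40% of the stretch of the path in which the bonds change. For the bond to nitrogen, N8-C5 is half changed at 48% of that stretch. On the question of stages, along the path the bonds change in one stage.

Then the height. The computed path has a 63.9 kcal/mol barrier in electronic energy above the minimum at the reactant end of the path at B3LYP-D3(BJ)/def2-SVP in the gas phase. Does a second treatment of the energy on the same geometry give another figure? It yields a 64.7 kcal/mol barrier in electronic energy above the minimum at the reactant end of the path at ωB97M-V/def2-TZVP//B3LYP-D3(BJ)/def2-SVP in the gas phase.

What remains is the product end, where the matter to check is the distance of C5 from its two former ring neighbours and what bond order is still counted between them. 97% into the stretch of the path in which the bonds change, the electronic energy at B3LYP-D3(BJ)/def2-SVP in the gas phase stands at 47.5 kcal/mol above the minimum at the reactant end of the path; C5-C4 is 2.77 Å long (bond order 0.03), N8-C5 is 2.41 Å long (0.12).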